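`C[N+:9](=[CH2:5])[CH2-:1].C[CH:3]=[CH2:6]`

Two new carbon-carbon bonds have to be made, C5-C6 and C1-C3. Nothing has to be cut outright: C5-N9 drops to a single bond, and C6-C3 drops to a single bond, so the two partners are stitched into one ring. Written out, the reaction is `C[N+:9](=[CH2:5])[CH2-:1].C[CH:3]=[CH2:6]>>C[N:9]1[CH2:5][CH2:6][C@@H:3](C)[CH2:1]1`. As drawn, from left to right, this step is a 1,3-dipolar cycloaddition of an azomethine ylide to an alkene.

Start with the left-hand partner, `C[N+:9](=[CH2:5])[CH2-:1]`. N9 carries the plus charge and a methyl group. C5 is a methylene end, double-bonded to N9. C1 is the other methylene end, singly bonded to N9 and carrying the minus charge. The two carbons that have to react thus sit on either side of one nitrogen. The other partner, `C[CH:3]=[CH2:6]`, has its double bond between C3 and C6. C3 bears a methyl group and one hydrogen, and C6 is a bare methylene end. Joining C5 to C6 and C1 to C3 puts the methyl-bearing carbon next to C1 in the new ring. The drawn product, `C[N:9]1[CH2:5][CH2:6][C@@H:3](C)[CH2:1]1`, is a five-membered ring of N9, C5, C6, C3 and C1, with a methyl group on N9 and another on C3, and the formal charges on N9 and C1 are gone. The path in the calculation is the exo one.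

Three things matter to anyone planning this: where the top of the climb lies, how high it is, and how the two new bonds share the work. For all the numbers that come, the level is B3LYP-D3(BJ)/def2-SVP in the gas phase, the energies are given in electronic energy and a barrier is counted from the complex of the two partners, unless something else is named. Bond orders are Wiberg bond orders in the IAO basis and charges are IAO charges.

Where does the transition state lie? The transition state is reached at 28% of the stretch of the path in which the bonds change. How high is the climb to that point? The calculation finds a barrier of 1.9 kcal/mol at B3LYP-D3(BJ)/def2-SVP in the gas phase, in electronic energy, above the complex of the two partners. Beside that stands a barrier of 3.3 kcal/mol at ωB97M-V/def2-TZVP//B3LYP-D3(BJ)/def2-SVP in the gas phase, in electronic energy, above the complex of the two partners. How far have the two forming bonds come at that point? Early or late is judged here by the bond orders: on average the two forming bonds have come 21% of their way at the transition state (early under 40%, late over 60%), which makes it early; the place on the way, in per cent of the stretch, is a second measure. Is one of them ahead there? At the transition state, C5-C6 and C1-C3 are about equally far along. The path has a single stage.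

Do C5-C6 and C1-C3 change together or one after the other? Along the path C5-C6 and C1-C3 change together. C5-C6 has made half of its change by 51% of the stretch of the path in which the bonds change, and C1-C3 has made half of its change by 52% of that stretch.

Back on the path, look at C5 and C6 and at C1 and C3: 52% into the stretch of the path in which the bonds change, the electronic energy at B3LYP-D3(BJ)/def2-SVP in the gas phase stands at 3.4 kcal/mol below the complex of the two partners; C5-C6 is 2.23 Å long (bond order 0.53), C1-C3 is 2.25 Å long (0.51). Stay with the same four atoms, C5, C6, C1 and C3: 97% into that stretch the energy stands at -50.0 kcal/mol; C5-C6 is 1.71 Å long (bond order 0.94), C1-C3 is 1.74 Å long (0.91). The point at 97% of that stretch is not the path's end: its energy stands 11.1 kcal/mol above the minimum at the product end of the path. The whole step has a -61.1 kcal/mol reaction energy at B3LYP-D3(BJ)/def2-SVP in the gas phase, in electronic energy, between the minima at the two ends of the path.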